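`CC(C)[C:2]#[N+:8][O-:5].C[C:3](C(F)(F)F)=[O:6]`

Five atoms make the ring I have to watch: C2, N8, O5, C3 and O6. I write the reaction down: `CC(C)[C:2]#[N+:8][O-:5].C[C:3](C(F)(F)F)=[O:6]>>CC(C)[C:2]1=[N:8][O:5][C@:3](C)(C(F)(F)F)[O:6]1`. The step drawn here, read from left to right, is a 1,3-dipolar cycloaddition of a nitrile oxide to a carbonyl group.

I take the left side one molecule at a time. The first molecule is `CC(C)[C:2]#[N+:8][O-:5]`. C2 carries the isopropyl group. C2 is tied to N8 by a triple bond. N8 bears a formal positive charge. O5 sits on N8 and bears a formal negative charge. That gives me three ring atoms in one chain: C2, N8, O5.

The second molecule is `C[C:3](=[O:6])C(F)(F)F`. C3 holds a methyl group and a trifluoromethyl group. C3 is tied to O6 by a double bond. That gives me the other two ring atoms.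

Now the right side: `CC(C)[C:2]1=[N:8][O:5][C@:3](C)(C(F)(F)F)[O:6]1`. C2 is bonded to O6. C3 is bonded to O5. Two bonds form, then: C2-O6 and O5-C3. O6-C3 drops to a single bond. C2-N8 stands as a double bond on this side. The formal charges on N8 and O5 are gone. C3 now has four different neighbours: the methyl group, the trifluoromethyl group, O5 and O6. I am sure of the drawn changes. I turn to the path.

Two conventions come in now. Charges are IAO charges and bond orders are Wiberg bond orders in the IAO basis. The setting, unless another is named: electronic energy, B3LYP-D3(BJ)/def2-SVP, the gas phase, with a barrier measured from the complex of the two partners.

I look at C2-O6 and O5-C3. In the calculation, 3% into the stretch of the path in which the bonds change, the electronic energy at B3LYP-D3(BJ)/def2-SVP in the gas phase stands at 7.3 kcal/mol above the complex of the two partners; C2-O6 is 2.44 Å long (bond order 0.04), O5-C3 is 2.40 Å long (0.09).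

Where does the transition state lie? Along the computed path, the transition state is reached at 45% of the stretch of the path in which the bonds change.

How high is that saddle point? The calculation gives a barrier of 14.9 kcal/mol in electronic energy above the complex of the two partners at B3LYP-D3(BJ)/def2-SVP in the gas phase. A second computed value stands beside it: a barrier of 13.9 kcal/mol in electronic energy above the complex of the two partners at ωB97M-V/def2-TZVP//B3LYP-D3(BJ)/def2-SVP in the gas phase.

How far have the two forming bonds come there? The two forming bonds have made 30% of their change in bond order at the transition state, on average: by that measure (under 40% early, over 60% late) it is early; where it lies on the way, in per cent of the stretch, is another measure.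

The path has a single stage.

I return to the same two contacts, C2-O6 and O5-C3. On the computed path, 76% into the stretch of the path in which the bonds change, the electronic energy at B3LYP-D3(BJ)/def2-SVP in the gas phase stands at 0.2 kcal/mol below the complex of the two partners; C2-O6 is 1.65 Å long (bond order 0.74), O5-C3 is 1.74 Å long (0.69).

The point at 76% of that stretch is not the path's end: its energy stands 26.8 kcal/mol above the minimum at the product end of the path. For the step as a whole, the calculation arrives at a reaction energy that comes to -27.0 kcal/mol in electronic energy between the minima at the two ends of the path at B3LYP-D3(BJ)/def2-SVP in the gas phase. On the same geometries the more reliable ωB97M-V/def2-TZVP gives this step a reaction energy of -36.2 kcal/mol.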